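`C1[C@H](CN(C1)c1ccc2c(n(C3CC3)cc(C(=O)O)c2=O)c1)C[N:5](C(C)C)CCC[CH2:7][Br:8]`

A: Two changes define the step: N5-C7 forms and C7-Br8 breaks, as drawn: `C1[C@H](CN(C1)c1ccc2c(n(C3CC3)cc(C(=O)O)c2=O)c1)C[N:5](C(C)C)CCC[CH2:7][Br:8]>>C([C@H]1CN(c2cc3c(cc2)c(=O)c(C(=O)O)cn3C2CC2)CC1)[N+:5]1(CCC[CH2:7]1)C(C)C.[Br-:8]`

A: As drawn, the step is a displacement of bromide by an amine of the same chain, which closes a ring.

B: Which groups sit on the reacting atoms?

A: N5 carries an isopropyl group, a methylene attached to a five-membered ring, and the four-carbon chain. C7 is the methylene at the terminus of that chain, and it bears Br8.

B: And the rest of the molecule?

A: The cyclopropyl group and the carboxylic acid on the fused ring system carry no changing bond.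

B: What does the product side look like?

A: The nitrogen has four carbon substituents and a formal positive charge, and bromide stands apart as an anion. The new ring has five members.

B: How long are the two bonds at the saddle point, compared with the structures on either side?

A: The optimised reactant has C7-Br8 measuring 1.95 Å at the reactant end of the path. Next comes N5-C7 at 1.99 Å and C7-Br8 at 2.56 Å at the saddle, then N5-C7 measuring 1.53 Å at the end of the path.

B: How much bonding does each one retain at the saddle point?

A: Here Wiberg bond orders were computed with GFN2-xTB. The calculation shows N5-C7 with a bond order of 0.38 at the saddle point, next to C7-Br8 with a bond order of 0.50.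

B: How large is the barrier, and where does the product lie on the energy scale?

A: For both answers, counting starts at the starting minimum, in gas-phase electronic energy, where nothing else is named. The neural network potential OrbMol v2 supplied both geometries and energies. The climb comes out as a barrier of 29.7 kcal/mol. This step has a reaction energy of 8.1 kcal/mol, from start to end of the path, the products lying together as an ion pair. The path began from a single initial conformer. The potential was fitted to ωB97M-V in def2-TZVPD. The uphill reaction energy belongs to the gas phase. A polar solvent stabilises the ammonium and bromide ions, and there such a ring closure runs downhill.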